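The two partners of `O=[N+]([O-])c1cccc([C:1]#[N+:5][O-:9])c1.CC/[CH:7]=[CH:2]/C=O>>CC[C@H:7]1[O:9][N:5]=[C:1](c2cccc([N+](=O)[O-])c2)[C@@H:2]1C=O` carry their groups directly on or beside the atoms that react. The left-hand partner is a nitrile oxide: C1 is joined by a triple bond to N5, N5 bears a formal positive charge, and O9, bonded to N5, bears a formal negative charge. C1 also carries a benzene ring, and a nitro group stands meta to C1 on that ring. The second partner is an aldehyde with a carbon-carbon double bond, C2-C7. C2 bears the formyl group, so the carbonyl carbon is bonded directly to an alkene carbon. C7 bears the ethyl group, and each of the two alkene carbons also carries one hydrogen.

The chain C1, N5, O9 has C1 and O9 as its ends, and the alkene has C2 and C7 as its ends. In the product C1 is bonded to C2, and O9 is bonded to C7. The carbon with the aryl group thus stands beside the carbon with the formyl group, and the oxygen sits on the carbon with the ethyl group. C1-C2 and O9-C7 are the two bonds that form. C1-N5 is a triple bond in the nitrile oxide and a double bond in the product, and C2-C7 drops to a single bond. N5-O9 is drawn as a single bond on both sides, and the product shows neither formal charge. The product holds a ring of five atoms, in the order C7, O9, N5, C1, C2, and C2 and C7 are its two stereocentres. At the transition state the reacting atoms form a ring of five atoms, and the aldehyde's carbonyl group is s-trans to the C2-C7 double bond. How high is that saddle point?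

No structure was relaxed in a solvent: each number there rests on single points at the gas-phase geometries and is set against the gas phase; energies are electronic, at B3LYP-D3(BJ)/def2-SVP, the barrier counted from the complex of the two partners; 0.5 kcal/mol or less counts as about the same. The calculation gives this step a barrier of 15.0 kcal/mol in the gas phase. In the conductor-like model acetonitrile raises the barrier by 0.4 kcal/mol and toluene raises it by 0.2 kcal/mol: both count as about the same as in the gas phase. In SMD acetonitrile raises the barrier by 0.4 kcal/mol and toluene raises it by 0.7 kcal/mol: the first counts as about the same as in the gas phase. For each solvent the two continuum models, the conductor-like one and SMD, give barriers within 0.5 kcal/mol of each other. Charges are IAO charges. The labelled atoms are C1, N5 and O9 of the nitrile oxide and the alkene carbons C2 and C7 of the aldehyde: C1-C2 and O9-C7 form, C1-N5 goes from a triple to a double bond, C2-C7 drops to a single bond, and N5-O9 is drawn single on both sides. Signs aside, the labelled atoms bear 0.11 e less charge at the transition state than at the reactant end of the path. In every 100 of the 7,221 steps computed alike whose labelled atoms bear over 0.10 e less charge, signs aside, at the transition state, acetonitrile in the conductor-like model lowers the barrier in 31, raises it in 32 and leaves it about the same in 37: this step belongs to the 37 with about the same barrier; in SMD acetonitrile leaves this step's barrier about the same.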